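`CC(C)(C)OC[C:9]#[CH:7].C1CO[BH:2]O1`

C9-B2 and C7-H2 have to be made and B2-H2 has to be broken in `CC(C)(C)OC[C:9]#[CH:7].C1CO[BH:2]O1>>CC(C)(C)OC[C:9](=[CH2:7])[B:2]1OCCO1`. The step drawn here, read from left to right, is a hydroboration of an alkyne by a free monomeric borane, boron and hydrogen adding to one side over four centres. The alkyne partner, `[CH:7]#[C:9]COC(C)(C)C`, is the tert-butyl ether of a three-carbon chain with a triple bond at its end. That triple bond joins C9 and C7. C7 is the terminal carbon and carries one hydrogen of its own. C9 is the internal carbon and carries a methylene group, whose carbon is bonded to the ether oxygen, and that oxygen carries the tert-butyl group. The borane, `[BH:2]1OCCO1`, is a five-membered ring of boron, two oxygens and two methylene carbons. B2 sits in that ring between the two oxygens, and its third substituent is H2. The two new bonds sit on neighbouring atoms, C9 and C7, and the two atoms that arrive there, B2 and H2, are bonded to each other in the borane. C9-C7 is a triple bond on the left of the arrow and a double bond on the right. What is new in `[CH2:7]=[C:9](COC(C)(C)C)[B:2]1OCCO1` is a terminal methylene at C7, now bearing two hydrogens, and a carbon-boron bond at C9, which now bears the boron ring beside the ether arm. The two barriers told here count from the separated molecules; in this class two molecules meet at the saddle point; all at B3LYP-D3(BJ)/def2-SVP, geometries and harmonic frequencies too, as ideal gases at 298.15 K and 1 atm each. The Gibbs free energy of activation is the electronic barrier plus the changes in zero-point energy and thermal enthalpy, plus the entropy term, which is minus the temperature times the change in entropy. In electronic energy the barrier is 28.6 kcal/mol, in free energy 41.4 kcal/mol: this step's correction comes to +12.8 kcal/mol. The entropy term alone comes to +13.2 kcal/mol: at the saddle point two molecules move as one unit, and free motion has turned into vibration. In the 126 steps counted for this class the median correction is +12.8 kcal/mol, four in five from +11.2 kcal/mol to +14.2 kcal/mol; this step's correction lies inside that range. On a further step of the class add 12.8 kcal/mol to the electronic barrier and keep a margin of 1.6 kcal/mol: that held in at least four of five counted steps. Checked on this step itself: 41.4 kcal/mol from the rule, 41.4 kcal/mol from the calculation, a distance of 0.0 kcal/mol, inside the margin.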